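`CO[C:3]1=[N:8][C@H:1](C2CCC2)[CH2:5]1`

C5-C1 breaks, C5-C3 rises to a double bond, N8-C1 rises to a double bond, and C3-N8 drops to a single bond; no bond forms between atoms that stand apart in the reactant. The whole change, with labels on the reacting atoms, is `CO[C:3]1=[N:8][C@H:1](C2CCC2)[CH2:5]1>>CO[C:3](/[N:8]=[CH:1]/C1CCC1)=[CH2:5]`.

The reactant, `COC1=N[C@H](C2CCC2)C1`, is a four-membered ring of three carbons and one nitrogen. Its labelled form, `CO[C:3]1=[N:8][C@H:1](C2CCC2)[CH2:5]1`, shows the ring running from C3 to N8, on to C1, on to C5 and back to C3. C3 carries a methoxy group, attached through oxygen, and its ring neighbours are N8 and C5. N8 carries no hydrogen and no group of its own; its two neighbours are C3 and C1. C1 carries one hydrogen and a cyclobutyl group, and it is a stereocentre with its configuration drawn. C5 is a methylene group that links C1 and C3.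

The product, `C=C(/N=C/C1CCC1)OC`, labelled `CO[C:3](/[N:8]=[CH:1]/C1CCC1)=[CH2:5]`, keeps all of these atoms, now joined as an open chain in the order C5, C3, N8, C1. C5 is a methylene end of that chain. The methoxy group stays on C3, the carbon between C5 and N8. N8 stands between C3 and C1, still with no group of its own. The cyclobutyl group and the hydrogen stay on C1, at the other end of the chain, and C1 is a stereocentre no longer. The new carbon-nitrogen double bond is drawn in the (E) form. The cyclobutyl ring is the same in both structures, and the bonds of the methoxy group are absent from the list of those that change.

This reaction's class has a card, which rests on 41 reactions of our own computing; each is, as drawn, a four-electron ring opening of a 1-azetine, and has a path that joins its two ends; all of them are computed here along the path that forms the new carbon-nitrogen double bond in the (E) form, and start from a 2-methoxy-1-azetine with a group at position 4. At ωB97M-V/def2-TZVP//B3LYP-D3(BJ)/def2-SVP in the gas phase, all energies are electronic; a barrier counts from the minimum at the reactant end of the path. The card's barriers have a median of 34.8 kcal/mol; eight of ten lie between 27.7 kcal/mol and 38.9 kcal/mol. The card's test on itself: each member is left out in turn and given the median of the others; the mean absolute error is 2.9 kcal/mol, and 54% of the estimates lie within two kcal/mol. Made without this reaction, the estimate is 34.8 kcal/mol. Its calculated barrier is 38.0 kcal/mol. Among the card's barriers this one lies inside the span that holds eight of ten. The estimate came out 3.2 kcal/mol too low, a miss about as large as the card's mean error of 2.9 kcal/mol. At the saddle point, for C5-C1 eight of ten of the card's reactions have 2.12 Å to 2.17 Å, the card estimates 2.16 Å, and the calculation gives 2.17 Å. The saddle point is central, judged by how far the bond changes have come.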